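Notes to self, reading the drawings first. The reaction is `[H]/[N:9]=[CH:7]\C.C=[C:6]=[CH:5][CH2:3]N>>C=[C:6](/[CH:5]=[CH:3]/N)[CH:7](C)[NH2:9]`. One reactant is the imine `[H]/[N:9]=[CH:7]\C`: C7 carries a methyl group and a hydrogen, and N9 carries a hydrogen. The other reactant is the allene `C=[C:6]=[CH:5][CH2:3]N`: C6 is the middle carbon of the cumulated unit, with a terminal methylene group on one side and C5 on the other. C3 is bonded to C5 and carries an amino group as well as H3.

Bookkeeping on the bonds. C7-C6 forms. N9-H3 forms. C3-H3 breaks. In the drawings C6-C5 drops to a single bond, C5-C3 rises to a double bond, and C7-N9 drops to a single bond. The product `C=[C:6](/[CH:5]=[CH:3]/N)[CH:7](C)[NH2:9]` is one molecule, a diene with the amino group at one terminus. The reacting atoms C6, C5, C3, H3, N9 and C7 make up a ring of six at the transition state.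

What would one expect from the structures alone? The forecaster reasoned that the imine carbon is only a mild electrophile with no acid to help, so the barrier should be fairly high. It reasoned that the amino group on C3 should weaken C3-H3, that giving up the cumulated unit should release energy, and that the basic nitrogen should accept the hydrogen readily. All of this was expected to pull the barrier down somewhat. The forecaster thought that the middle allene carbon would be a poor nucleophile, but it expected the carbon-carbon bond to be noticeably formed at the saddle point. The hydrogen was expected to sit roughly between C3 and N9. Weighing these, the forecaster concluded that C7-C6 would be slightly further along than N9-H3.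

Bond orders (Wiberg, IAO basis) and IAO charges are ours, at B3LYP-D3(BJ)/def2-SVP on the geometries of the RGD1 data set. The saddle point and the energies are that set's own: electronic energies at B3LYP-D3/TZVP in the gas phase, each side as the set optimised it, each molecule on its own. The set assigned the saddle point to this reaction with a trained classifier, and it reports no path followed from it at a DFT level.

Geometry of the six-membered ring: the optimised saddle point has lengths of 2.38 Å for C7-C6 and 1.30 Å for N9-H3 and 1.38 Å for C3-H3 at the transition state. For the carbon-carbon contact, the forecast of 2.05 Å for C7-C6 came out 0.33 Å too short. On the hydrogen's new partner: the forecast of 1.42 Å for N9-H3 came out 0.12 Å too long, which counts as a hit.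

How far has each bond come? In shares of change, C7-C6 stands at 30% of its change in bond order, and N9-H3 stands at 51% of its change in bond order. The breaking bond: C3-H3 stands at 55% of its change in bond order. The blind forecast that C7-C6 would be further along than N9-H3 at the transition state does not hold: at the transition state, C7-C6 is less advanced than N9-H3. Position of the saddle point as a whole: the transition state is central.

Now the energies. The calculation finds a barrier of 30.4 kcal/mol above the separate reactants. The blind forecast of 29.0 kcal/mol for the barrier came out 1.4 kcal/mol too low, which counts as a hit. Comparing the two sides yields a reaction energy of -35.5 kcal/mol. The way back faces a 65.9 kcal/mol reverse barrier above the product.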